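The fluoro member: `O=[C:1]=[CH:6]F.FC(F)[CH:9]=[O:5]>>O=[C:1]1[C@H:6](F)[C@@H:9](C(F)F)[O:5]1`

The bromo member: `O=[C:1]=[CH:6]Br.FC(F)[CH:9]=[O:5]>>O=[C:1]1[C@H:6](Br)[C@@H:9](C(F)F)[O:5]1`

Taken from left to right as drawn, the one reaction is a [2+2] cycloaddition of a ketene with a carbonyl compound to a beta-lactone and so is the other.

Same in both: the aldehyde `FC(F)[CH:9]=[O:5]` stands on the left-hand side, with C9 double-bonded to O5, beside a ketene whose C1 is double-bonded to C6. Left-hand side of the fluoro member: that aldehyde plus the ketene `O=[C:1]=[CH:6]F`. Left-hand side of the bromo member: that aldehyde plus the ketene `O=[C:1]=[CH:6]Br`. Right-hand side of each: one molecule, the beta-lactone, with a four-membered ring. New on the right in both members: C6-C9 and C1-O5, the two bonds that form. C6-C1 drops to a single bond, and C9-O5 drops to a single bond. The one changed group is the halogen: fluorine in the fluoro member, bromine in the bromo member. It is bonded directly to C6 on each side, an atom whose bonds change: the ketene end on the left, a ring carbon on the right.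

Right-hand side less left-hand side, taken between the separate, relaxed molecules of the two sides: that is either member's reaction energy; the level B3LYP-D3(BJ)/def2-SVP and electronic energy are common to the four reaction energies; reaction energies are ranked with their signs, the more negative being the lower, and not ranked at 1.0 kcal/mol or less apart; structures are not part of the comparison: reactants and products are the gas-phase ones in both media.

The fluoro member has a reaction energy of -48.6 kcal/mol in the gas phase, the bromo member one of -40.4 kcal/mol, so that the fluoro member lies 8.2 kcal/mol lower.

In a conductor-like polarizable continuum model of acetonitrile, -49.3 kcal/mol is computed as the reaction energy of the fluoro member, -41.2 kcal/mol as that of the bromo member; the difference comes to 8.1 kcal/mol, and the lower value belongs to the fluoro member.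

Run the bromo member's reaction forwards and the fluoro member's backwards, on paper: the energy of that exchange is the bromo member's reaction energy less the fluoro member's.

The fluoro member's reaction energy shifts by -0.7 kcal/mol between the gas phase and the conductor-like model of acetonitrile; the bromo member's shifts by -0.8 kcal/mol: the difference goes from +8.2 kcal/mol to +8.1 kcal/mol, a change of 0.1 kcal/mol.

Within the class (461 counted pairs from 357 reactions), a pair's difference changes by a median of 0.3 kcal/mol, against 0.5 kcal/mol for a reaction energy alone, both as sizes; in eight pairs out of ten the change is 0.8 kcal/mol or less; a lower member is named in the gas phase in 393 pairs; in the conductor-like model of acetonitrile that member stays lower in 383, gives way in none, and the call is too close in 10; this pair was itself counted.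

If a further pair from the class is to be judged, take the difference as it stands in the gas phase and use that value in the conductor-like model of acetonitrile: eight pairs out of ten stay within 0.8 kcal/mol; of the 393 ranked pairs the ranking survives in 383; single reaction energies are shifted more, but less than twice as much: 0.5 kcal/mol against 0.3 kcal/mol in the median; agreement between the two settings is counted; the accuracy of the continuum model is a separate matter.

The rule, applied to this pair, misses by 0.1 kcal/mol, within the 0.8 kcal/mol allowed; in the gas phase as in the conductor-like model of acetonitrile, the lower reaction energy belongs to the fluoro member.

How often such an estimate holds was counted on some computed cases of the class; for further cases it may hold less often.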